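Look at which groups sit on the reacting atoms in this reaction: `[CH:7]#[N+:8][CH2-:6].COC(=O)[C:5](OC(C)=O)=[CH2:2]>>COC(=O)[C@@:5]1(OC(C)=O)[CH2:6][N:8]=[CH:7][CH2:2]1`. The step drawn here, read from left to right, is a 1,3-dipolar cycloaddition of a nitrile ylide to an alkene.

What do you have on the left? The ylide is a chain of three heavy atoms: C7 carries one hydrogen and a triple bond to N8, N8 carries the formal positive charge, and C6 is a methylene end with the formal negative charge. And its partner? The alkene has a bare methylene end at C2, double-bonded to C5, and C5 carries two groups, an acetoxy group through its oxygen and a methyl ester group through its carbonyl carbon.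

What is on the right? You see one neutral molecule, a five-membered ring of four carbons and one nitrogen. Which bonds are new? C7-C2 forms, joining the hydrogen-bearing end of the ylide to the methylene end of the alkene, and C6-C5 forms, joining the methylene end of the ylide to the substituted alkene carbon. Which are gone? The drawing breaks no bond outright. C2-C5 drops to a single bond, and the triple bond of the ylide appears as a double bond in the ring, between N8 and C7. In the product C5 is a stereocentre, drawn with one configuration.

One set of geometries, optimised at B3LYP-D3(BJ)/def2-SVP, serves both levels; a reaction energy is the difference between the separate, relaxed molecules of the two sides; electronic energies in the gas phase are used throughout. The reaction energy of this step is -72.0 kcal/mol at B3LYP-D3(BJ)/def2-SVP, -67.4 kcal/mol at B3LYP-D3(BJ)/def2-TZVP, a shift of +4.6 kcal/mol. Within the class, over 262 counted steps, the shift has a median of +4.9 kcal/mol, eight of ten from +4.1 kcal/mol to +5.8 kcal/mol; among those counted, this step lies inside that span. With a further step of this class in hand, the estimate of the reaction energy at B3LYP-D3(BJ)/def2-TZVP is the value at B3LYP-D3(BJ)/def2-SVP plus 4.9 kcal/mol, allowing 0.9 kcal/mol (how far that span reaches from its median); such a margin covers the move from one level to the other and says nothing of the error left at the second. Worked on this step, -72.0 kcal/mol plus 4.9 kcal/mol makes -67.1 kcal/mol, against -67.4 kcal/mol at B3LYP-D3(BJ)/def2-TZVP, 0.3 kcal/mol away, inside the margin. This step's reaction energy is better taken from ωB97M-V/def2-TZVP, which on the same geometries gives -79.1 kcal/mol.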